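`C/[N+:7]([CH2-:9])=[CH:2]\[C:6](C)=O.CO[C:5]#[CH:1]`

One group separates the two reactions, and it stands on C5: the methoxy member starts from the alkyne `CO[C:5]#[CH:1]`, the cyclopropyl member from the alkyne `C1CC1[C:5]#[CH:1]`. Everything else is shared, including the partner `C/[N+:7]([CH2-:9])=[CH:2]\[C:6](C)=O`. For the methoxy member the reaction as drawn is `C/[N+:7]([CH2-:9])=[CH:2]\[C:6](C)=O.CO[C:5]#[CH:1]>>CO[C:5]1=[CH:1][CH2:9][N:7](C)[C@@H:2]1[C:6](C)=O`, and for the cyclopropyl member the product is `CC(=O)[C@@H]1C(C2CC2)=CCN1C`.

Read off the drawing, C2-C5 forms and C9-C1 forms. The varied group sits on C5, an atom of one new bond, and C1, its neighbour in the alkyne, belongs to the other new bond. A careful reader wants three things settled before saying anything about the group. Does the exchange touch the barrier at all? How do the two new bonds stand at the transition state of each member? Where does charge sit on the alkyne carbons?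

The barrier comes up front, and its terms have to be stated. What follows is electronic energy at ωB97M-V/def2-TZVP on geometries from B3LYP-D3(BJ)/def2-SVP in the gas phase, with each barrier counted from the separated molecules, wherever nothing else is named. In the calculation, from the methoxy member to the cyclopropyl member the barrier in electronic energy above the separated molecules at ωB97M-V/def2-TZVP//B3LYP-D3(BJ)/def2-SVP in the gas phase goes up by 1.6 kcal/mol, from 3.5 kcal/mol to 5.1 kcal/mol. That figure tells nothing yet about the structures behind it, and looking at them takes two further terms. By bond order is meant the Wiberg bond order in the IAO basis, by charge the IAO charge, at B3LYP-D3(BJ)/def2-SVP. On the path itself, the transition state is early in both members. Each bond still has to be examined.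

The change was made on C5. The bond to examine next is C2-C5. How long is it in each member? C2-C5 at the transition state of the cyclopropyl member, 2.58 Å, is longer than that bond at the transition state of the methoxy member, 2.42 Å. The other new bond runs from C9 to C1, the neighbour of the carbon that bears the group. What does it measure? C9-C1 at the transition state of the cyclopropyl member, 2.24 Å, is shorter than that bond at the transition state of the methoxy member, 2.44 Å. Each member now has to be read on its own. Inside the methoxy member, C2-C5 at the transition state of the methoxy member, 2.42 Å, and C9-C1, 2.44 Å, are about the same, and at the transition state of the methoxy member, C9-C1 and C2-C5 are about equally far along. Inside the cyclopropyl member, C9-C1 at the transition state of the cyclopropyl member, 2.24 Å, is shorter than C2-C5, 2.58 Å.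

Where does each step finish? The reaction energy in electronic energy between the separate, relaxed molecules of the two sides at ωB97M-V/def2-TZVP//B3LYP-D3(BJ)/def2-SVP in the gas phase for the methoxy member, -83.6 kcal/mol, is lower than that for the cyclopropyl member, -75.5 kcal/mol.

That leaves the charges. What about the carbons of the partner, C2 and C9? The two members are about the same in the charge on C2 and the charge on C9, all at the transition state. And C5, the atom that bears the group? The charge on C5 at the transition state of the methoxy member, 0.12 e, is more positive than that at the transition state of the cyclopropyl member, -0.04 e. Its neighbour C1 still has to be checked: the charge on C1 at the transition state of the cyclopropyl member, -0.27 e, is more positive than that at the transition state of the methoxy member, -0.37 e. Does the charge on C1 go along with the barrier in this pair?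

In this pair the lower barrier in electronic energy above the separated molecules at ωB97M-V/def2-TZVP//B3LYP-D3(BJ)/def2-SVP in the gas phase goes with the more negative charge on C1 at the transition state.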